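Two bonds have to be made in `C[CH:9]=[N+:2]=[N-:5].C[CH:8]=[S:4]>>C[C@@H:9]1[N:2]=[N:5][C@@H:8](C)[S:4]1`, C9-S4 and N5-C8. As drawn, from left to right, this step is a 1,3-dipolar cycloaddition of a diazo compound to a thiocarbonyl group. The molecule on the left is the diazo compound: C9 carries a methyl group and one hydrogen and is doubly bonded to N2, which is doubly bonded to the terminal N5. As drawn, N2 has the formal positive charge and N5 the formal negative charge. Its partner is a thioaldehyde: C8 carries a methyl group and one hydrogen and is doubly bonded to S4. The product is one neutral five-membered ring, running C9, N2, N5, C8, S4 and back to C9. C9-N2 drops to a single bond, and S4-C8 drops to a single bond. The one double bond in the ring joins N2 to N5. C9 and C8 are both drawn as stereocentres, each bearing a methyl group and a hydrogen. The energies are electronic, in the gas phase; a reaction energy is the difference between the separate, relaxed molecules of the two sides; both levels are run on one set of geometries, from B3LYP-D3(BJ)/def2-SVP. The reaction energy of this step is -34.9 kcal/mol at B3LYP-D3(BJ)/def2-SVP, -40.8 kcal/mol at ωB97M-V/def2-TZVP; the shift is -5.9 kcal/mol. For this class (71 counted steps), the median shift is -5.2 kcal/mol, with eight of ten between -6.2 kcal/mol and -4.2 kcal/mol; this step, one of those counted, lies inside that span. Given a further step of the class, take 5.2 kcal/mol off the value at B3LYP-D3(BJ)/def2-SVP, and the result estimates its reaction energy at ωB97M-V/def2-TZVP; the margin is 1.0 kcal/mol (how far the span above reaches from its median); the margin is on the shift between the two levels alone, not on how accurate either level is. Applied to this step, the rule turns -34.9 kcal/mol into -40.1 kcal/mol (less 5.2 kcal/mol); the calculation at ωB97M-V/def2-TZVP has -40.8 kcal/mol, a gap of 0.7 kcal/mol, inside the margin.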